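A: Take the step as drawn: `C12C[C@H]([C:9](C(=O)O[C@@H]3[C@]4(C)CC[C@@H](C(=C)C(=O)O)C[C@]4(O)C(=C3)C(=O)C)=[CH2:2])CC[C@H](C)[C@@H]1CC(C=2C)=O.F[C:4](F)F>>F[C:4]([CH2:2][C:9]([C@H]1CC2=C(C(C[C@H]2[C@H](CC1)C)=O)C)C(O[C@@H]1[C@@]2(CC[C@@H](C(=C)C(O)=O)C[C@@]2(C(C(=O)C)=C1)O)C)=O)(F)F`. One bond has to form, C2-C4. C9-C2 turns into a single bond. No bond breaks.

B: And the class of the step?

A: The step is an attack of a carbon radical at the methylene carbon of an alkene that bears a carbonyl group.

B: What sits on the reacting atoms?

A: C2 is the methylene carbon and carries two hydrogens. C9 carries the carbonyl carbon of the ester group and a ring carbon. C4 carries three fluorines and the unpaired electron of the trifluoromethyl radical.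

B: The substrate has a second methylene group, on the carbon next to the carboxylic acid group. Which one reacts here?

A: The drawing places the new bond at C2, on the ester side. In the product, C9 is the radical carbon, with three neighbours: the carbonyl carbon, the ring carbon and C2.

B: Now the geometry. How far apart are C2 and C4 in the transition state, and how far has C9-C2 stretched there?

A: The transition state has C2-C4 measuring 2.49 Å at the saddle point and a C9-C2 distance of 1.34 Å at the transition state.

B: What are the values to set beside those?

A: On the alkene side the computation yields C9-C2 of length 1.33 Å at the path's start. The radical formed in this addition has a C9-C2 length of 1.49 Å at the end of the path and a C2-C4 distance of 1.52 Å at the path's end.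

B: Then the energies. How large is the barrier?

A: For the energies, counting starts at the complex of both partners, with gas-phase free energy (1 atm, 298 K, Grimme's treatment of low modes). The origin of the energies and geometries is a neural network potential, OrbMol v2. The addition faces a 2.3 kcal/mol barrier. The barrier starts from one arrangement and conformer of the partners, and a lower one is not ruled out.

B: And where does the step come out?

A: For the whole step the calculation finds a reaction energy that comes to -37.6 kcal/mol between the path's two minima. The potential imitates ωB97M-V/def2-TZVPD.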